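A forecaster looking at this step has the drawn structures, the bonds that change, the level and the medium, and it has no number from the calculation. The step as drawn is `[cH:6]1[cH:11][n:2][n:3][cH:7][n:5]1.CS[CH:9]=[CH2:8]>>CS[C@@H:9]1[C@@H:7]2[N:3]=[N:2][C@@H:11]([CH:6]=[N:5]2)[CH2:8]1`. As drawn, from left to right, this step is a Diels-Alder reaction of an azine with an alkene. Partner A is `[cH:6]1[cH:11][n:2][n:3][cH:7][n:5]1`, which bears N2, N3, N5, C6, C7 and C11, and partner B is `[CH2:8]=[CH:9]SC`, which bears C8 and C9.

Partner A is a ring of six atoms, three of them nitrogen. N2 and N3 are bonded to each other, C7 stands between N3 and N5, C11 stands between N2 and C6, and C6 closes the ring to N5. Partner B carries a methylthio group on C9, and C8 is its methylene end. The product is `CS[C@H:9]1[CH2:8][C@@H:11]2[CH:6]=[N:5][C@H:7]1[N:3]=[N:2]2`. C11-C8 forms and C7-C9 forms, which bridges the two opposite ring carbons with the two carbons of partner B. N2-N3 rises to a double bond, and C6-N5 rises to a double bond. C8-C9 drops to a single bond, and so do C11-N2, N3-C7, C6-C11 and C7-N5.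

The forecaster pictured the ring as the electron-poor four-atom component across C7 and C11, and it pictured partner B as the electron-rich two-carbon component. It reasoned that the methylthio group would push electron density onto C8 and make that carbon the nucleophilic end. It thought that C9 would take up the partial positive charge as C8 began to bond, with the lone pair of sulfur stabilising that charge. The forecaster judged that C11 would be a good electrophilic acceptor. It concluded that C11-C8 should form well ahead of C7-C9. At the transition state C11-C8 should look like a fairly normal forming bond, while C7-C9 should lag considerably. For the barrier, the forecaster reasoned that disrupting the ring and bringing two molecules together should both raise the free energy. It argued that the inverse polarity of the pairing and the donor sulfur should lower the electronic part. The forecaster concluded that the balance of these terms would give its figure for the free-energy barrier. It inferred that one advanced bond, one long bond and a ring only partly puckered should put the transition state at a central position on the path.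

Now the optimised transition state. At the methylene end of partner B the geometry shows a C11-C8 distance of 2.03 Å at the transition state. The forecast of 2.15 Å for C11-C8 was 0.12 Å too long, which counts as a hit. For the finished bond the path arrives at a C11-C8 distance of 1.56 Å at the product end of the path. The sulfur-bearing end of partner B has a C7-C9 distance of 2.23 Å at the transition state. The forecast of 2.70 Å for C7-C9 was 0.47 Å too long. The closed ring carries a C7-C9 distance of 1.57 Å at the product end of the path.

Distances alone leave open how the electrons have shifted, and bond orders speak to that. Here by bond order is meant the Wiberg bond order in the IAO basis, by charge the IAO charge, at B3LYP-D3(BJ)/def2-SVP. The two new bonds show a bond order of 0.48 for C11-C8 at the transition state and a bond order of 0.34 for C7-C9. The two ring bonds that end as double bonds show a bond order of 1.62 for N2-N3 and a bond order of 1.62 for C6-N5. Of the ring bonds that end as single bonds, the pair at N2 and N3 shows a bond order of 1.20 for C11-N2 and a bond order of 1.23 for N3-C7. The remaining pair shows a bond order of 1.17 for C6-C11 and a bond order of 1.27 for C7-N5. The former double bond of partner B has a bond order of 1.42 for C8-C9. For the two new bonds, C11-C8 has covered 50% of the way to its product bond order, and C7-C9 has covered 36% of the way to its product bond order. On average the two forming bonds stand at 43% of their change in bond order, and the calculation gives a synchronicity of 0.84 at the transition state. The path has a single stage. As to the position of the saddle point on that path, the blind forecast that the transition state would be central holds: the transition state is central.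

Electrons also pass between the molecules: partner A has taken up 0.13 e of charge at the transition state, and partner B has given up 0.13 e of charge at the transition state.

The energies come next, and barriers are counted from the separated molecules; unless something else is named they are given in free energy (harmonic, 1 atm), in the gas phase, at ωB97M-V/def2-TZVP//B3LYP-D3(BJ)/def2-SVP. Bringing each molecule to its geometry at the saddle point has a price, and the electronic distortion energy of partner A at B3LYP-D3(BJ)/def2-SVP in the gas phase, 24.6 kcal/mol, is larger than that of partner B, 13.4 kcal/mol. Against this price stands an electronic interaction energy of -20.2 kcal/mol between the two distorted partners at the transition state at B3LYP-D3(BJ)/def2-SVP in the gas phase. Across the whole step the calculation gives a reaction energy of 1.4 kcal/mol in free energy (harmonic, 1 atm) between the separate, relaxed molecules of the two sides at ωB97M-V/def2-TZVP//B3LYP-D3(BJ)/def2-SVP in the gas phase. The climb to the saddle point comes out, in electronic energy, as a 17.7 kcal/mol barrier in electronic energy above the separated molecules at B3LYP-D3(BJ)/def2-SVP in the gas phase. In free energy the step has a 37.0 kcal/mol barrier in free energy (harmonic, 1 atm) above the separated molecules at ωB97M-V/def2-TZVP//B3LYP-D3(BJ)/def2-SVP in the gas phase. The blind forecast of 29.0 kcal/mol for the barrier in free energy (harmonic, 1 atm) above the separated molecules at ωB97M-V/def2-TZVP//B3LYP-D3(BJ)/def2-SVP in the gas phase was 8.0 kcal/mol too low.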